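Both reactions take the same partner, `[CH2:3]=[C:7](C#N)C#N`, with its two cyano groups on C7 and a bare methylene end at C3, and both end in a six-membered ring. The methyl member, drawn with its atom labels, is `C/[CH:6]=[CH:9]/[CH:1]=[CH2:2].N#C[C:7](C#N)=[CH2:3]>>C[C@H:6]1[CH:9]=[CH:1][CH2:2][CH2:3][C:7]1(C#N)C#N`. Reading across it, C2-C3 forms and C6-C7 forms. C1-C9 rises to a double bond, while C2-C1, C9-C6 and C3-C7 each drops to a single bond.

The one change is the group on C6: methyl in `[CH2:2]=[CH:1]/[CH:9]=[CH:6]/C`, bromo in `[CH2:2]=[CH:1]/[CH:9]=[CH:6]/Br`. C6 gains a bond in this step. The swap therefore sits right on a reacting atom, at the end of the diene that meets C7.

Anyone planning this reaction wants to know three things. How high is the barrier with each group? How long is the bond at the changed carbon when the transition state is reached? Does the other new bond, at the unsubstituted end of the diene, show any change at all?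

Start with the barrier, and with how to read the energies: unless the sentence names something else, read every energy as electronic energy at ωB97M-V/def2-TZVP on geometries from B3LYP-D3(BJ)/def2-SVP in the gas phase and every barrier as measured from the separated molecules. In the calculation, from the methyl member to the bromo member the barrier in electronic energy above the separated molecules at ωB97M-V/def2-TZVP//B3LYP-D3(BJ)/def2-SVP in the gas phase goes up by 3.5 kcal/mol, from 10.3 kcal/mol to 13.8 kcal/mol.

Now the bonds, and a note on how their progress is counted: bond orders are Wiberg bond orders in the IAO basis, at B3LYP-D3(BJ)/def2-SVP. The bond to ask about now is C6-C7, the one made at the changed carbon. C6-C7 at the transition state of the bromo member, 2.77 Å, is longer than that bond at the transition state of the methyl member, 2.72 Å. Within each transition state, which of the two new bonds has come further? At the transition state of the methyl member, C2-C3 is further along than C6-C7. Likewise, at the transition state of the bromo member, C6-C7 is less advanced than C2-C3. Next come C2-C3 and how evenly the two new bonds change: the two members are about the same in the C2-C3 distance, the mean share of their change in bond order that the two forming bonds have made and the synchronicity, all at the transition state.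

Where does each transition state sit along the path? Here the optimised structures place it clearly: the transition state is early in both members.

The step ends in the ring products, `C[C@H]1C=CCCC1(C#N)C#N` for the methyl member and `N#CC1(C#N)CCC=C[C@H]1Br` for the bromo member. Over the whole step, the reaction energy in electronic energy between the separate, relaxed molecules of the two sides at ωB97M-V/def2-TZVP//B3LYP-D3(BJ)/def2-SVP in the gas phase for the methyl member, -47.4 kcal/mol, is lower than that for the bromo member, -45.1 kcal/mol.

There is a second pair of barriers to set beside the first: the barrier in electronic energy above the separated molecules at B3LYP-D3(BJ)/def2-SVP in the gas phase for the bromo member, 6.0 kcal/mol, is higher than that for the methyl member, 3.4 kcal/mol.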